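Notes on opening a four-membered ring, for later me.

Both paths start from a four-membered ring ketone, `CC1=CC(=O)[C@]1(C)F`; the E-alkene path takes the drawing with the opposite hand at the carbon holding fluorine, `CC1=CC(=O)[C@@]1(C)F`. The two drawings are mirror images, and either enantiomer can take either path. With labels: `C[C:3]1=[CH:8][C:5](=O)[C@:6]1(C)F`. C3 carries a methyl group and a double bond to C8, C5 is the carbonyl carbon, and C6 carries a methyl group and the fluorine.

The bond changes are identical on both paths. C5-C6 breaks and the ring opens. C5-C8 rises to a double bond, giving the ketene end, C3-C6 rises to a double bond, giving a new alkene, and C8-C3 drops to a single bond. Written out, the Z-alkene path is `C[C:3]1=[CH:8][C:5](=O)[C@:6]1(C)F>>C/[C:3]([CH:8]=[C:5]=O)=[C:6](\C)F` and the E-alkene path is `C[C:3]1=[CH:8][C:5](=O)[C@@:6]1(C)F>>C/[C:3]([CH:8]=[C:5]=O)=[C:6](/C)F`.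

The difference lies in the new alkene alone. C6 brings its methyl group and its fluorine, C3 brings its methyl group and the ketene arm, and the two products, `C/[C:6](F)=[C:3](\C)[CH:8]=[C:5]=O` for the Z-alkene and `C/[C:6](F)=[C:3](/C)[CH:8]=[C:5]=O` for the E-alkene, differ in how these pairs are arranged across C3-C6. Same bond changes, two names.

Open questions: how far has the ring bond gone at each transition state, how high is each barrier, and do the two products differ in energy?

Start with the ring bond. The bond orders are of Wiberg's kind, in the IAO basis, at B3LYP-D3(BJ)/def2-SVP. Now the ring bond in motion: C5-C6 has made 59% of its change in bond order at the Z-alkene transition state. Same question for the other alkene: C5-C6 has made 59% of its change in bond order at the E-alkene transition state. Where does that place each saddle point? The transition state is central in both paths.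

Now the heights. What follows is electronic energy at ωB97M-V/def2-TZVP on geometries from B3LYP-D3(BJ)/def2-SVP in the gas phase wherever nothing else is named, with each barrier counted from the reactant at its lowest located minimum. Setting the two paths side by side, from the E-alkene path to the Z-alkene path the barrier in electronic energy above the reactant at its lowest located minimum at ωB97M-V/def2-TZVP//B3LYP-D3(BJ)/def2-SVP in the gas phase goes up by 9.2 kcal/mol, from 29.6 kcal/mol to 38.8 kcal/mol. The E-alkene path is favoured over the Z-alkene path, of the paths computed.

What sets the two saddle points apart? Back to the ring bond, the one bond followed here: the share of its change in bond order that C5-C6 has made at the E-alkene transition state, 59%, and that at the Z-alkene transition state, 59%, are about the same.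

And the two products, each set against its starting ring? The reaction energy in electronic energy between the separate, relaxed molecules of the two sides at ωB97M-V/def2-TZVP//B3LYP-D3(BJ)/def2-SVP in the gas phase on the E-alkene path, 1.1 kcal/mol, and that on the Z-alkene path, 0.3 kcal/mol, are about the same.

Last item for these notes, the pair of barriers once more: the barrier in electronic energy above the reactant at its lowest located minimum at B3LYP-D3(BJ)/def2-SVP in the gas phase on the E-alkene path, 25.7 kcal/mol, is lower than that on the Z-alkene path, 34.9 kcal/mol.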